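`C=C[C:1]#[N+:6][O-:5].C[C:4]1=[CH:8]CCC1=O`

What happens to the barrier and to the transition state of this addition when the methyl group on C4 gives way to a methoxycarbonyl group? The step joins `C=C[C:1]#[N+:6][O-:5]` to a five-membered ring ketone, `C[C:4]1=[CH:8]CCC1=O` in the methyl member and `COC(=O)[C:4]1=[CH:8]CCC1=O` in the methoxycarbonyl member. In that ring, C4 and C8 are joined by the double bond, C4 also stands next to the ketone carbon, and C8 carries a hydrogen. The other molecule adds across this double bond through C1 and O5: C1-C4 forms, O5-C8 forms, C1-N6 drops from a triple to a double bond, and C4-C8 drops to a single bond, so a new ring of five atoms closes from C1, N6, O5, C8 and C4. For the methoxycarbonyl member the labelled step is `C=C[C:1]#[N+:6][O-:5].COC(=O)[C:4]1=[CH:8]CCC1=O>>C=C[C:1]1=[N:6][O:5][C@@H:8]2CCC(=O)[C@:4]12C(=O)OC`.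

The exchanged group sits directly on C4, an atom that gains a bond, and one atom away from C8, the other ring carbon that gains a bond. What does the exchange do to the barrier? What charge sits on C4, C1 and C8 at the transition state? How evenly do the bonds change?

Start with the energy. What follows is electronic energy at ωB97M-V/def2-TZVP on geometries from B3LYP-D3(BJ)/def2-SVP in the gas phase wherever nothing else is named, with each barrier counted from the separated molecules. For the exchange of the group, the calculation finds that going from the methyl member to the methoxycarbonyl member lowers the barrier in electronic energy above the separated molecules at ωB97M-V/def2-TZVP//B3LYP-D3(BJ)/def2-SVP in the gas phase by 4.4 kcal/mol, from 12.3 kcal/mol to 7.9 kcal/mol. A second pair of barriers stands beside these: the barrier in electronic energy above the separated molecules at B3LYP-D3(BJ)/def2-SVP in the gas phase for the methyl member, 7.8 kcal/mol, is higher than that for the methoxycarbonyl member, 3.5 kcal/mol.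

Now the transition states themselves. By bond order is meant the Wiberg bond order in the IAO basis, by charge the IAO charge, at B3LYP-D3(BJ)/def2-SVP. As for position along the path, the transition state is early in both members, and the two members are about the same in the mean share of their change in bond order that the two forming bonds have made and the charge on O5, all at the transition state.

The atom that carries the exchanged group comes next, and the charge on C4 at the transition state of the methyl member, -0.07 e, is more positive than that at the transition state of the methoxycarbonyl member, -0.16 e. The other end of the forming bond C1-C4 sits on the second molecule: the charge on C1 at the transition state of the methoxycarbonyl member, 0.08 e, is more positive than that at the transition state of the methyl member, 0.05 e. Then comes O5-C8, whose carbon stands one atom from the exchanged group, and at that carbon the charge on C8 at the transition state of the methyl member, -0.06 e, is more negative than that at the transition state of the methoxycarbonyl member, -0.02 e.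

How evenly do the two new bonds develop? The synchronicity at the transition state of the methyl member, 1.00, is larger than that at the transition state of the methoxycarbonyl member, 0.88. Where does the step end? The two products differ in the same group as the reactants, and the reaction energy in electronic energy between the separate, relaxed molecules of the two sides at ωB97M-V/def2-TZVP//B3LYP-D3(BJ)/def2-SVP in the gas phase for the methyl member, -45.2 kcal/mol, and that for the methoxycarbonyl member, -46.1 kcal/mol, are about the same.

Which way does the charge on C8 at the transition state go with the barrier in this pair? In this pair the lower barrier in electronic energy above the separated molecules at ωB97M-V/def2-TZVP//B3LYP-D3(BJ)/def2-SVP in the gas phase goes with the less negative charge on C8 at the transition state.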